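`CC(C)[CH2:4][C@@H:5](C)[N+:9](C)(C)[O-:7]`

One thing changes: the group on C5. In `CC(C)[CH2:4][C@@H:5](C)[N+:9](C)(C)[O-:7]` it is isobutyl, and in `C[C@H:5]([CH2:4]C#N)[N+:9](C)(C)[O-:7]` it is cyanomethyl. Nothing else differs. I look at where that change lands. Both groups are joined to C5 through C4, and C4 carries H4. The difference sits on C4 itself: an isopropyl group in the isobutyl member, a cyano group in the cyanomethyl member.

Now I write out the step: `CC(C)[CH2:4][C@@H:5](C)[N+:9](C)(C)[O-:7]>>CC(C)/[CH:4]=[CH:5]/C.C[N:9](C)[OH:7]`. N9 carries a formal positive charge and O7 a formal negative charge. O7 sits on N9, so H4 has to travel from C4 to the oxygen of the same molecule. H4-O7 forms. H4-C4 breaks. C5-N9 breaks. C4-C5 rises to a double bond. The varied group therefore stands directly on an atom that loses a bond.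

What does this do to the barrier? Which bonds look different at the transition state? Where does the step end?

I need energies now. Barriers are counted from the reactant at its lowest located minimum; unless something else is named they are given in electronic energy, in the gas phase, at ωB97M-V/def2-TZVP//B3LYP-D3(BJ)/def2-SVP. The barrier comes straight away: from the cyanomethyl member to the isobutyl member the barrier in electronic energy above the reactant at its lowest located minimum at ωB97M-V/def2-TZVP//B3LYP-D3(BJ)/def2-SVP in the gas phase goes up by 9.8 kcal/mol, from 17.2 kcal/mol to 27.0 kcal/mol.

Now the transition states, one bond at a time. By bond order is meant the Wiberg bond order in the IAO basis, by charge the IAO charge, at B3LYP-D3(BJ)/def2-SVP. I begin at C4, where the group changed. How long is H4-C4? H4-C4 at the transition state of the isobutyl member, 1.31 Å, is shorter than that bond at the transition state of the cyanomethyl member, 1.44 Å. H4 then has to arrive at O7. How long is H4-O7? H4-O7 at the transition state of the isobutyl member, 1.30 Å, is longer than that bond at the transition state of the cyanomethyl member, 1.19 Å. I set these two bonds against each other inside each member. H4-C4 and H4-O7 are about equally far along at the transition state of the cyanomethyl member, and H4-C4 and H4-O7 are about equally far along at the transition state of the isobutyl member.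

The third bond stands on the neighbour of C4. How long is C5-N9? C5-N9 at the transition state of the isobutyl member, 2.16 Å, is longer than that bond at the transition state of the cyanomethyl member, 1.77 Å. For the cyanomethyl member I can place this bond against the two bonds to H4. At the transition state of the cyanomethyl member, H4-O7 is further along than C5-N9, and at the transition state of the cyanomethyl member, C5-N9 is less advanced than H4-C4.

Charges now, atom by atom. What sits on C4, the carbon bearing the changed group? The charge on C4 at the transition state of the isobutyl member, -0.29 e, is more positive than that at the transition state of the cyanomethyl member, -0.41 e. I move to its neighbour. The charge on C5 at the transition state of the isobutyl member, -0.05 e, is more negative than that at the transition state of the cyanomethyl member, 0.00 e. Then the nitrogen. The charge on N9 at the transition state of the cyanomethyl member, 0.19 e, is more positive than that at the transition state of the isobutyl member, 0.10 e. Then the oxygen receiving H4. The charge on O7 at the transition state of the cyanomethyl member, -0.51 e, and that at the transition state of the isobutyl member, -0.50 e, are about the same. Finally the travelling atom itself. The charge on H4 at the transition state of the isobutyl member, 0.23 e, is more negative than that at the transition state of the cyanomethyl member, 0.27 e.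

Where do these saddle points sit on the path? The transition state is central in both members.

The step ends in an alkene and `CN(C)O`, and I want the energy of that end point. The reaction energy in electronic energy between the separate, relaxed molecules of the two sides at ωB97M-V/def2-TZVP//B3LYP-D3(BJ)/def2-SVP in the gas phase for the cyanomethyl member, 5.5 kcal/mol, and that for the isobutyl member, 4.8 kcal/mol, are about the same.

I return to the two barriers. The barrier in electronic energy above the reactant at its lowest located minimum at B3LYP-D3(BJ)/def2-SVP in the gas phase for the cyanomethyl member, 12.3 kcal/mol, is lower than that for the isobutyl member, 16.8 kcal/mol.

Does the C5-N9 distance at the transition state go along with the barrier here?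

In this pair the lower barrier in electronic energy above the reactant at its lowest located minimum at ωB97M-V/def2-TZVP//B3LYP-D3(BJ)/def2-SVP in the gas phase goes with the shorter C5-N9 distance at the transition state.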